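`CC(C)[C:9](=[O:3])[CH:8](O)[NH:5]C`

An isopropyl group and a carbonyl oxygen sit on C9, and a hydroxyl group and a methylamino nitrogen sit on the neighbouring C8, in the step `CC(C)[C:9](=[O:3])[CH:8](O)[NH:5]C>>CC(C)[C:9]1([NH:5]C)[O:3][CH:8]1O`. By its class are meant the steps of two public data sets, computed anew, that share its pattern of bonds formed, broken and changed in order between the same elements.

What is the reactant? The reactant `C[NH:5][CH:8](O)[C:9](=[O:3])C(C)C` is an open chain, a ketone whose carbonyl carbon C9 is joined to the isopropyl group on one side and to C8 on the other. O3 is the ketone oxygen, double-bonded to C9. C8 bears one hydrogen, the hydroxyl group and N5, so one carbon carries both an oxygen and a nitrogen. N5 bears one hydrogen and a methyl group. The molecule carries no formal charge, and no ring stands in it.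

Which bonds change, and between which atoms? Two bonds form and one breaks in this step. N5-C9 forms, joining the nitrogen to the carbonyl carbon. C8-O3 forms, joining the carbonyl oxygen to the neighbouring carbon. C8-N5 breaks. C9-O3 drops to a single bond. The bond that joins the two carbons stands on both sides of the arrow, and so do the hydroxyl group on C8, the isopropyl group on C9 and the methyl group on N5.

What do the reacting atoms form on the way across? At the saddle point they form a ring of four atoms.

What is new in the product? The product `C[NH:5][C:9]1(C(C)C)[O:3][CH:8]1O` is an epoxide in which C8, C9 and O3 close a ring of three atoms. C9 now bears the isopropyl group and the methylamino nitrogen besides its two ring bonds, and C8 bears the hydroxyl group and one hydrogen besides its own.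

Electronic energies in the gas phase, barriers from the minimum at the reactant end of the path; both levels on geometries from B3LYP-D3(BJ)/def2-SVP. The barrier of this step: 64.0 kcal/mol at B3LYP/def2-SVP; 63.1 kcal/mol at B3LYP-D3(BJ)/def2-SVP; the move, -0.9 kcal/mol. Eight of ten of the 96 steps of its class computed alike show a move between -1.0 kcal/mol and +0.2 kcal/mol, with a median of -0.3 kcal/mol: this step lies inside that span. Between B3LYP/def2-SVP and B3LYP-D3(BJ)/def2-SVP the class's median move is small, -0.3 kcal/mol: on a next step of this class computed alike it is the allowance that counts: 0.7 kcal/mol around the barrier at B3LYP/def2-SVP with the median added, as in eight of ten or more of these steps. For this step too the sum came within the allowance: 63.7 kcal/mol, 0.6 kcal/mol from its barrier at B3LYP-D3(BJ)/def2-SVP; with nothing added the two barriers lie 0.9 kcal/mol apart; this step is one of the 96 steps counted.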